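`CC[C:1](=[O:3])/[C:4](F)=[C:8](/C)[O:5][C:2](C)=O`

Question: which bonds change in this step, what is its barrier in two kinds of calculation, where does it stand among the steps of its class, and what allowance does that give for a next step of the class?

An ethyl group sits on the ketone carbon C1, a fluorine on C4, a methyl group on C8 and a second methyl group on the acyl carbon C2, in the reaction `CC[C:1](=[O:3])/[C:4](F)=[C:8](/C)[O:5][C:2](C)=O>>CC/[C:1]([O:3][C:2](C)=O)=[C:4](\F)[C:8](C)=[O:5]`. The step drawn here, read from left to right, is a 1,5-shift of an acyl group between the two oxygens of an enol ester of a 1,3-dicarbonyl compound.

The reactant has a chain of three carbons, C1, C4 and C8. At one end, C1 bears the ketone oxygen O3 by a double bond. C4, the middle carbon, is joined to C8 by a double bond. C8 bears O5, and O5 links the chain to the acetyl group through its bond to C2. Besides its methyl group, C2 bears a carbonyl oxygen that has no label and stays doubly bonded to C2 on both sides of the arrow. O3 and O5 are the two oxygens of the shift, and C2 is the atom that changes its partner. The bond O3-C2 forms and O5-C2 breaks. In the same step, O3-C1 drops to a single bond and C8-O5 rises to a double bond. Within the chain, C1-C4 rises to a double bond and C4-C8 drops to a single bond. The product is an enol ester again, with its acetyl group now on O3. Its new carbon-carbon double bond joins C1, which bears the ethyl group and O3, to C4, which bears the fluorine, and C8 is now a ketone carbon.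

The geometries come from B3LYP-D3(BJ)/def2-SVP; the barriers, electronic energies in the gas phase, count from the reactant at its lowest located minimum. -0.6 kcal/mol: by so much this step's barrier moves from B3LYP-D3(BJ)/def2-SVP, 15.8 kcal/mol, to B3LYP-D3(BJ)/def2-TZVP, 15.2 kcal/mol. Among the 160 steps of its class computed alike the median move is -0.1 kcal/mol; between -0.5 kcal/mol and +0.7 kcal/mol lie eight of ten: this step lies under the lower end of that span. Between B3LYP-D3(BJ)/def2-SVP and B3LYP-D3(BJ)/def2-TZVP the class's median move is small, -0.1 kcal/mol: on a next step of this class computed alike it is the allowance that counts: 0.8 kcal/mol around the barrier at B3LYP-D3(BJ)/def2-SVP with the median added, as in eight of ten or more of these steps. Tried on this step: 15.7 kcal/mol expected, 15.2 kcal/mol found at B3LYP-D3(BJ)/def2-TZVP: off by 0.5 kcal/mol, inside the allowance.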